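The forecaster had the two drawn structures, the list of bonds that change, and the level and medium of the calculation. It had no energy, no length and no bond order. The reactant is `C1O[C@H]2[C@H]3O[C@@H]1[C@H]32`, with labels `O1[C@H]2[C@@H]3[C@H]2[O:1][CH2:6][C@H]13`, and the products are `[C-]1=[O+][C@H]2[C@H]3O[C@@H]1[C@H]32` and `[H][H]`.

What do the drawings show? C6 is a methylene carbon bonded to the ring oxygen O1 and to one further ring carbon. It carries H6a and H6b. C6-H6a breaks, C6-H6b breaks, and H6a-H6b forms as the new bond of the departing dihydrogen. The three reacting atoms C6, H6a and H6b make up a ring of three at the transition state. In the product C6 has no hydrogen and is drawn with a negative formal charge beside a positive O1.

How high should the barrier be? The forecaster reasoned that trading two carbon-hydrogen bonds for one bond between the hydrogens and a divalent carbon would cost a great deal of energy. It thought that the lone pair on the oxygen would be the only support for that carbon. It expected the other rings of the cage to take no direct part. The forecaster judged the elimination from a single carbon to be awkward in orbital terms, so it expected a barrier above the reaction energy.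

What should the transition state look like? The forecaster pictured an unequal geometry, in which one hydrogen would be detached to a greater degree and would swing toward the other. It assigned the greater stretch to H6b and expected the lesser stretch for H6a. Because the reaction should cost so much energy, the forecaster expected a late transition state.

Now the geometry of the saddle point. In the reactant the calculation gives C6-H6a at 1.11 Å at the reactant end of the path and C6-H6b at 1.10 Å. At the saddle point it gives 0.96 Å for H6a-H6b and 1.87 Å for C6-H6a and 1.28 Å for C6-H6b at the transition state. For the free dihydrogen it gives H6a-H6b at 0.76 Å at the product end of the path.

How far have the bonds changed? One convention is needed here: by bond order is meant the Wiberg bond order in the IAO basis, by charge the IAO charge. According to the calculation, C6-H6a stands at 56% of its change in bond order at the transition state, and C6-H6b stands at 43% of its change in bond order. For the new bond, H6a-H6b stands at 42% of its change in bond order. Over all of them, on average the three forming and breaking bonds stand at 47% of their change in bond order. The calculation also finds that the path has a single stage.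

What is the height of the climb? On the energies: what follows is electronic energy at B3LYP-D3(BJ)/def2-SVP in the gas phase wherever nothing else is named, with each barrier counted from the minimum at the reactant end of the path. The calculation gives an 85.5 kcal/mol barrier in electronic energy above the minimum at the reactant end of the path at B3LYP-D3(BJ)/def2-SVP in the gas phase. It gives for the whole step a reaction energy of 76.4 kcal/mol in electronic energy between the minima at the two ends of the path at B3LYP-D3(BJ)/def2-SVP in the gas phase.

The verdicts come item by item. On the energy, the blind forecast of 88.0 kcal/mol for the barrier in electronic energy above the minimum at the reactant end of the path at B3LYP-D3(BJ)/def2-SVP in the gas phase came out 2.5 kcal/mol too high. On the place of the saddle point along the path, the blind forecast that the transition state would be late does not hold: this is a central transition state. On one of the two breaking bonds, the blind forecast of 1.30 Å for C6-H6a at the transition state came out 0.57 Å too short. On the other, the forecast of 1.60 Å for C6-H6b came out 0.32 Å too long.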